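What does the transition state of `CC[C:5](C(=O)OC)=[N+:8]=[N-:9].c1cc([C:6]#[CH:4])ccn1>>CC[C@@:5]1(C(=O)OC)[N:8]=[N:9][C:6](c2ccncc2)=[CH:4]1` look like, and how high is its barrier?

Let us begin with what the forecaster could see and what it could not. It had the two structures, the bonds that change, the level, the medium and the question; it saw no number of the calculation. You stand in the same place at the start of any such problem, so read the drawing with me. The step drawn here, read from left to right, is a 1,3-dipolar cycloaddition of a diazo compound to an alkyne. Partner A is `CC[C:5](=[N+:8]=[N-:9])C(=O)OC`, which bears C5, N8 and N9, and partner B is `[CH:4]#[C:6]c1ccncc1`, which bears C4 and C6.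

Take partner A to begin with. C5 carries an ethyl group and a methyl ester group, and it is bonded to N8, which is bonded to the terminal N9. Partner B is a pyridine ring with an alkyne on it: C6 stands on the ring, and C4 carries the hydrogen at the open end. Now compare the two sides of the drawing. Two bonds form, C5-C4 and N9-C6, and a ring of five atoms closes from C5, N8, N9, C6 and C4. C5-N8 drops to a single bond, and the triple bond C4-C6 drops to a double bond. C5 keeps its ethyl and ester groups, and C6 keeps its pyridine ring.

That is all the drawing gives, and from here the forecaster had to reason. The forecaster reasoned that C5 would be the nucleophilic end of the dipole and N9 the electrophilic end. It reasoned that the pyridine ring would pull electron density from the alkyne, and that C4 would be the more electrophilic alkyne carbon. The forecaster expected C5-C4 to be the well-matched pairing. It expected both forming bonds to be still long at the transition state, with N9-C6 noticeably the longer one. The transition state itself should sit early on the path. The forecaster judged that the ethyl and ester groups on C5 would raise the barrier somewhat. It thought that the electron-poor alkyne would lower it.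

Now open the calculation and take one question at a time. The path has a single stage, and the saddle point carries a single imaginary frequency of 454i cm-1. The reacting atoms there form a ring of five atoms, and the ester carbonyl group is s-trans to the reacting C5-N8 double bond.

Look at the carbon-carbon contact. The optimised structure has a C5-C4 distance of 2.12 Å at the transition state. The forecast of 2.22 Å for C5-C4 turned out 0.10 Å too long, which counts as a hit. Turn now to the nitrogen-carbon contact, where the computed geometry has an N9-C6 distance of 2.40 Å. The forecast of 2.62 Å for N9-C6 turned out 0.22 Å too long. For scale, the closed ring has a C5-C4 distance of 1.49 Å at the product end of the path and an N9-C6 distance of 1.44 Å.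

Distances alone leave open how far the bonding has come, so we need a second measure. Here charges are IAO charges and bond orders are Wiberg bond orders in the IAO basis, at B3LYP-D3(BJ)/def2-SVP. The saddle point has a bond order of 0.36 for C5-C4 at the transition state and a bond order of 0.22 for N9-C6. C5-C4 has made 35% of its change in bond order, and N9-C6 has made 21% of its change in bond order. The two forming bonds have made 28% of their change in bond order on average. The blind forecast that the transition state would be early holds: the transition state is early.

What about the electrons? Partner A has the HOMO of partner A at -6.4 eV at B3LYP-D3(BJ)/def2-SVP and the LUMO of partner A at -1.8 eV at B3LYP-D3(BJ)/def2-SVP. Partner B has the HOMO of partner B at -7.2 eV at B3LYP-D3(BJ)/def2-SVP and the LUMO of partner B at -1.7 eV at B3LYP-D3(BJ)/def2-SVP. Pairing these across the two molecules, the gap from the HOMO of partner B to the LUMO of partner A at B3LYP-D3(BJ)/def2-SVP, 5.4 eV, is larger than the gap from the HOMO of partner A to the LUMO of partner B at B3LYP-D3(BJ)/def2-SVP, 4.7 eV. Charge moves as well: partner A has given up 0.13 e of charge at the transition state, and partner B has taken up 0.13 e of charge at the transition state.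

That leaves the energies, and they need their convention stated once. Here the level is ωB97M-V/def2-TZVP//B3LYP-D3(BJ)/def2-SVP in the gas phase, the energies are given in electronic energy and a barrier is counted from the separated molecules, unless something else is named. Bending the two molecules into their saddle-point shapes has a price: the electronic distortion energy of partner A at B3LYP-D3(BJ)/def2-SVP in the gas phase, 19.5 kcal/mol, is larger than that of partner B, 9.2 kcal/mol. Against that price stands an electronic interaction energy of -16.5 kcal/mol between the two distorted partners at the transition state at B3LYP-D3(BJ)/def2-SVP in the gas phase. Over the whole step the calculation has a reaction energy of -49.8 kcal/mol at ωB97M-V/def2-TZVP//B3LYP-D3(BJ)/def2-SVP in the gas phase, in electronic energy, between the separate, relaxed molecules of the two sides.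

Now the height of the barrier, your second question. Level after level on the same structures (the saddle point and the minima on both sides, from B3LYP-D3(BJ)/def2-SVP), the barrier in electronic energy above the separated molecules in the gas phase reads 12.3 kcal/mol at B3LYP-D3(BJ)/def2-SVP, 18.1 kcal/mol at M06-2X/def2-TZVP, 11.1 kcal/mol at PBE0-D3(BJ)/def2-SVP, 18.3 kcal/mol at ωB97X-D/def2-TZVP and 15.9 kcal/mol at ωB97M-V/def2-TZVP. The blind forecast of 19.0 kcal/mol for the barrier in electronic energy above the separated molecules at ωB97M-V/def2-TZVP//B3LYP-D3(BJ)/def2-SVP in the gas phase turned out 3.1 kcal/mol too high.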